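`N#C[CH2:9][C:2]#[N:7]`

Student: What does putting a hydroxy group on C9 in place of a hydrogen do to the barrier of this rearrangement?

Start with the structures as drawn. In the hydrogen member, `N#C[CH2:9][C:2]#[N:7]`, C9 is a methylene carbon that carries two cyano groups. One of them, C2 with its nitrogen N7, is the group that turns round; the other cyano group stays as it is. The bond C2-C9 breaks and the bond N7-C9 forms, which gives `N#C[CH2:9][N+:7]#[C-:2]`. The three reacting atoms make up a three-membered ring at the transition state. In the hydroxy member, `N#C[CH:9](O)[C:2]#[N:7]`, one hydrogen on C9 is replaced by a hydroxy group and everything else is kept. The change therefore sits directly on an atom that gives up one bond and takes up another.

From the structures alone, the forecaster pictured the cyanide unit lying sideways against C9 with negative charge on it, and it reasoned that C9 would take on cation-like character. The second cyano group was thought to weigh on both members alike. The forecaster argued that the oxygen lone pairs of the hydroxy group should donate into the developing positive centre, and it held that this donation would outweigh the inductive pull of oxygen. It expected part of the advantage to be present already in the reactant, so the gap should be moderate.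

Now the energies, with the convention said once: unless something else is named, an energy here is an electronic energy at ωB97M-V/def2-TZVP on geometries from B3LYP-D3(BJ)/def2-SVP in the gas phase, and a barrier is counted from the minimum at the reactant end of the path. At this level, the barrier of the hydroxy member lies 6.9 kcal/mol below that of the hydrogen member. On the direction: the forecast that the hydroxy member would have the lower barrier holds: the barrier for the hydrogen member, 59.3 kcal/mol, is higher than that for the hydroxy member, 52.4 kcal/mol. On the size of the gap: the forecast of 4.0 kcal/mol for the gap by which the hydroxy member would lie below the other came out 2.9 kcal/mol too small.

Next, the two transition states, for which bond orders are Wiberg bond orders in the IAO basis and charges are IAO charges, at B3LYP-D3(BJ)/def2-SVP. The group stands on C9. The breaking bond is the one to ask about at the start, and the calculation finds that the share of its change in bond order that C2-C9 has made at the transition state of the hydrogen member, 49%, is smaller than the share of its change in bond order that C9-C2 has made at the transition state of the hydroxy member, 58%. For the forming bond, the share of its change in bond order that N7-C9 has made at the transition state of the hydrogen member, 45%, is larger than the share of its change in bond order that C9-N7 has made at the transition state of the hydroxy member, 37%. As to position along the path, the transition state is central in both members.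

Then the charges on the three ring atoms as this level gives them. On the substituted carbon, the charge on C9 at the transition state of the hydroxy member, 0.19 e, is more positive than that at the transition state of the hydrogen member, -0.17 e. On the migrating unit, the charge on C2 at the transition state of the hydrogen member, -0.04 e, is more positive than that at the transition state of the hydroxy member, -0.09 e, and the charge on N7 at the transition state of the hydrogen member, -0.18 e, is more positive than that at the transition state of the hydroxy member, -0.22 e.

Where does each step end? At this level, the reaction energy in electronic energy between the minima at the two ends of the path at ωB97M-V/def2-TZVP//B3LYP-D3(BJ)/def2-SVP in the gas phase for the hydroxy member, 16.2 kcal/mol, is lower than that for the hydrogen member, 21.6 kcal/mol.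

What comes with the lower barrier in this pair, on C9 and at the end of the path?

In this pair the lower barrier at ωB97M-V/def2-TZVP goes with the more positive charge on C9 at the transition state.

In this pair the lower barrier goes with the lower reaction energy between the minima at the two ends of the path.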